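The question is which bonds change in the step `C[C:9](C)=[N+:8]=[N-:2].C/[CH:5]=[N:4]/C>>C[C:9]1(C)[N:8]=[N:2][N:4](C)[C@@H:5]1C`, and how the barrier of this step stands at two kinds of calculation among the steps of its class.

The diazo compound `C[C:9](C)=[N+:8]=[N-:2]` has two methyl groups on C9, and that carbon is joined by a double bond to N8. N8 carries the formal positive charge and is joined by a second double bond to N2. N2 is the end atom of the chain, carries the formal negative charge and bears no substituent. The imine `C/[CH:5]=[N:4]/C` has one methyl group and one hydrogen on C5 and one methyl group on N4, and C5 and N4 are joined by a double bond. The step drawn here, read from left to right, is a 1,3-dipolar cycloaddition of a diazo compound to an imine.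

Two bonds form. C9-C5 is a new bond between the carbon of the diazo compound and the carbon of the imine. N2-N4 is a new bond between the end nitrogen of the diazo compound and the nitrogen of the imine. C9-N8 drops to a single bond, and C5-N4 drops to a single bond. N8-N2 is drawn as a double bond on both sides of the arrow. At the saddle point the reacting atoms form a ring of five atoms.

The product `C[C:9]1(C)[N:8]=[N:2][N:4](C)[C@@H:5]1C` holds a new ring of five atoms and carries no formal charges. In it C9 bears its two methyl groups beside its bonds to C5 and N8, N4 bears its methyl group beside its bonds to C5 and N2, and C5 bears its methyl group and hydrogen and is drawn as a stereocentre of one configuration.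

Electronic energies in the gas phase, barriers from the separated molecules; both levels on geometries from B3LYP-D3(BJ)/def2-SVP. From B3LYP/def2-SVP to B3LYP-D3(BJ)/def2-SVP this step's barrier goes from 24.6 kcal/mol to 15.7 kcal/mol: by -8.9 kcal/mol. The class's own record, 46 steps computed alike: a median move of -8.5 kcal/mol, eight of ten from -10.2 kcal/mol to -6.5 kcal/mol: this step lies inside that span. What to allow for on a next step of this class computed alike: 2.0 kcal/mol around the barrier at B3LYP/def2-SVP with the class's median added, as in eight of ten or more of these steps. On this step itself 24.6 kcal/mol with the median added gives 16.1 kcal/mol, 0.4 kcal/mol from the 15.7 kcal/mol at B3LYP-D3(BJ)/def2-SVP: within that allowance; without the median added the miss is 8.9 kcal/mol; this step is itself among the 46 steps counted.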